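`[H]/N=[CH:7]/[C:4](N)(N)/[C:9](N)=[CH:8]/C`

Let us take this one from the drawing, and start with the bonds. C7-C8 forms. C4-C7 breaks. Between them runs the chain through C9: C4-C9 rises to a double bond, and C9-C8 drops to a single bond. Here is the whole change with its labels: `[H]/N=[CH:7]/[C:4](N)(N)/[C:9](N)=[CH:8]/C>>[H]/N=[CH:7]/[C@@H:8](C)[C:9](N)=[C:4](N)N`.

Look at the reactant, `[H]/N=[CH:7]/[C:4](N)(N)/[C:9](N)=[CH:8]/C`. C7 is the carbon of the imine group, and it hangs on C4, a carbon that also carries two amino groups. C4 is joined to C9, which carries one amino group and is doubly bonded to C8. C8 carries a methyl group and a hydrogen. Now look at the product, `[H]/N=[CH:7]/[C@@H:8](C)[C:9](N)=[C:4](N)N`. The imine carbon C7 has left C4 and stands on C8, which is now a stereocentre with four different partners. The double bond has moved over to lie between C9 and C4. What kind of event is this? A group walks from one end of a three-carbon unit to the other end. The reacting atoms C4, C9, C8 and C7 form a ring of four atoms at the transition state.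

So you have questions to carry along the path. Where on the path does the transition state lie? How high is it? And does C7 take hold of C8 while it is still held by C4, or does it let go of C4 and then reach over?

Two conventions, and then you can walk. For the words on bonding, bond orders are Wiberg bond orders in the IAO basis and charges are IAO charges. For the energies, what follows is electronic energy at B3LYP-D3(BJ)/def2-SVP in the gas phase wherever nothing else is named, with each barrier counted from the minimum at the reactant end of the path.

Start near the reactant end and keep your eye on C7 and its two partners, the old one and the new one. In the calculation, at 24% of the stretch of the path in which the bonds change the electronic energy at B3LYP-D3(BJ)/def2-SVP in the gas phase is 45.1 kcal/mol above the minimum at the reactant end of the path, with C7-C8 at 2.02 Å (bond order 0.29), C4-C7 at 1.59 Å (0.89).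

Where is the top? By the computed path, the transition state comes at 45% of the stretch of the path in which the bonds change. At that top you find a 63.0 kcal/mol barrier in electronic energy above the minimum at the reactant end of the path at B3LYP-D3(BJ)/def2-SVP in the gas phase. A second level on the same geometries gives a 61.9 kcal/mol barrier in electronic energy above the minimum at the reactant end of the path at ωB97M-V/def2-TZVP//B3LYP-D3(BJ)/def2-SVP in the gas phase.

Now your question on the sequence can be put to the two bonds of C7. What does the path say? As for the sequence, along the path C7-C8 changes before C4-C7.

What remains to look at? Go to the product end and ask the same things of C7 again: what distance separates it from C4, what holds it to C8, and where the energy stands. There, at 99% of the stretch of the path in which the bonds change the electronic energy at B3LYP-D3(BJ)/def2-SVP in the gas phase is 22.3 kcal/mol above the minimum at the reactant end of the path, with C7-C8 at 1.52 Å (bond order 0.97), C4-C7 at 2.44 Å (0.09).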